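What happens between methanol and this aldehyde, and how high is the barrier of the step?

Start from the drawing: `[CH3:7][OH:9].C[C@@H](c1ccccc1Cl)[CH:3]=[O:4]>>[CH2:7]=[O:9].C[C@@H](c1ccccc1Cl)[CH2:3][OH:4]`. The step drawn here, read from left to right, is an uncatalysed transfer of two hydrogens from an alcohol to a carbonyl group.

Look at what sits on each reacting atom. On the left stands methanol, `[CH3:7][OH:9]`: C7 bears three hydrogens, one of them named H7, and a single bond to O9, and O9 bears H9. Beyond these hydrogens and that oxygen, C7 carries nothing. The partner is the aldehyde `C[C@H]([CH:3]=[O:4])c1ccccc1Cl`. Its carbonyl carbon C3 carries one hydrogen, a double bond to O4 and one carbon neighbour. That neighbour is a stereocentre, and it bears a methyl group, a hydrogen and a chlorophenyl group. The benzene ring of that group has six carbons, and the chlorine stands on the ring carbon adjacent to the one joined to the stereocentre. Neither molecule carries a formal charge.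

Now the bonds between the named atoms. Two bonds break, H7-C7 and O9-H9, and two form, H7-C3 and H9-O4. H7 thus passes from carbon to carbon, and H9 from oxygen to oxygen. In the same step C7-O9 rises to a double bond and C3-O4 drops to a single bond. The methyl group, the ring and the chlorine stand outside these changes, and the stereocentre has the same drawn configuration on both sides.

On the right stand formaldehyde, `[CH2:7]=[O:9]`, with its new double bond between C7 and O9, and the primary alcohol `C[C@H]([CH2:3][OH:4])c1ccccc1Cl`, in which C3 has gained H7 and O4 now bears the former H9.

On geometries from B3LYP-D3(BJ)/def2-SVP throughout: electronic energies in the gas phase, with barriers from the separated molecules. Between M06-2X/def2-TZVP and ωB97M-V/def2-TZVP this step's barrier moves by +1.3 kcal/mol: from 28.5 kcal/mol to 29.8 kcal/mol. The 92 steps of its class computed alike show +1.3 kcal/mol in the median for that change, eight of ten between +0.9 kcal/mol and +1.6 kcal/mol: this step lies inside that span. In eight of ten or more of these steps the class's median, added to the barrier at M06-2X/def2-TZVP, gave the barrier at ωB97M-V/def2-TZVP to within 0.4 kcal/mol: on a next step of the class computed alike allow for that much. On this step itself 28.5 kcal/mol with the median added gives 29.8 kcal/mol, 0.0 kcal/mol from the 29.8 kcal/mol at ωB97M-V/def2-TZVP: within that allowance; with nothing added the two barriers lie 1.3 kcal/mol apart; this step is itself among the 92 steps counted.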